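`C[N-:3][N+:2]#[C:9]C(F)(F)F.CS[C:1]#[CH:8]`

All right, let us put this on the board and take our time. Two new bonds have to be made, C9-C1 and N3-C8, and nothing has to break outright. Here is the reaction for one member, the methylthio one: `C[N-:3][N+:2]#[C:9]C(F)(F)F.CS[C:1]#[CH:8]>>CS[c:1]1[c:9](C(F)(F)F)[n:2][n:3](C)[cH:8]1`.

Look at the partner that stays the same in all seven members, `C[N-:3][N+:2]#[C:9]C(F)(F)F`. It is a chain of C9, N2 and N3, with a triple bond between C9 and N2, a trifluoromethyl group on C9 and a methyl group on N3. As drawn, N2 carries the positive formal charge and N3 the negative one. The other partner, here `[CH:8]#[C:1]SC`, brings a triple bond between C1 and C8, with a hydrogen on C8 and the varying group on C1. The two ends of the chain meet the two ends of the triple bond: C9 goes to C1, and N3 goes to C8. The atoms C9, C1, C8, N3 and N2 then make up a ring. C9-N2 and C1-C8, triple as drawn at the start, stand as ring bonds in the product `CSc1cn(C)nc1C(F)(F)F`. At the transition state of every member, the reacting atoms form a ring of five atoms.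

What differs from member to member? Only the group on C1, and C1 is itself a reacting atom, so the varying group stands directly on a carbon that takes up a new bond. In the product, that group sits on the ring carbon bonded to C9, right beside the trifluoromethyl group.

Let us sort the seven by the atom bonded to C1. Carbon comes in four of them: the ethyl member `[CH:8]#[C:1]CC`, the cyclopropyl member `[CH:8]#[C:1]C1CC1`, the isopropyl member `[CH:8]#[C:1]C(C)C` and the methoxymethyl member `[CH:8]#[C:1]COC`. Within that group, the ethyl member has an open chain, the isopropyl member branches at the carbon on C1, and the cyclopropyl member has a three-membered ring at that carbon. Sulfur is the atom on C1 in the methylthio member, oxygen in the ethoxy member `[CH:8]#[C:1]OCC`, and boron in the dimethoxyboryl member `[CH:8]#[C:1]B(OC)OC`. Oxygen stands in three different places: bonded to C1 in the ethoxy member, separated from C1 by one carbon in the methoxymethyl member, and separated from C1 by boron in the dimethoxyboryl member.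

Two questions are open. How high is the climb for each member, and which other quantity goes along with it?

The climb needs a convention. Energies are given in electronic energy at ωB97M-V/def2-TZVP//B3LYP-D3(BJ)/def2-SVP in the gas phase, unless something else is named, and a barrier is counted from the complex of the two partners.

We take sulfur and the open chain as a pair: the barrier in electronic energy above the complex of the two partners at ωB97M-V/def2-TZVP//B3LYP-D3(BJ)/def2-SVP in the gas phase for the ethyl member, 12.5 kcal/mol, is higher than that for the methylthio member, 11.0 kcal/mol. Now the pair with the oxygen one carbon out and the branch: the barrier in electronic energy above the complex of the two partners at ωB97M-V/def2-TZVP//B3LYP-D3(BJ)/def2-SVP in the gas phase for the methoxymethyl member, 10.8 kcal/mol, is lower than that for the isopropyl member, 12.4 kcal/mol. The three-membered ring and boron go side by side: the barrier in electronic energy above the complex of the two partners at ωB97M-V/def2-TZVP//B3LYP-D3(BJ)/def2-SVP in the gas phase for the cyclopropyl member, 12.7 kcal/mol, and that for the dimethoxyboryl member, 11.8 kcal/mol, are about the same. That leaves oxygen bonded straight to C1: the highest barrier in electronic energy above the complex of the two partners at ωB97M-V/def2-TZVP//B3LYP-D3(BJ)/def2-SVP in the gas phase in the series is 14.0 kcal/mol, for the ethoxy member. The calculation gives a range of 3.2 kcal/mol between the lowest and the highest value of the barrier in electronic energy above the complex of the two partners at ωB97M-V/def2-TZVP//B3LYP-D3(BJ)/def2-SVP in the gas phase in the series.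

Now we look at the other end of the path, where the ring stands complete. How do the seven members line up there? In the calculation, in rising order of the reaction energy in electronic energy between the minima at the two ends of the path at ωB97M-V/def2-TZVP//B3LYP-D3(BJ)/def2-SVP in the gas phase: the methoxymethyl member, -114.9 kcal/mol, and the ethoxy member, -114.4 kcal/mol, about the same; the ethyl member, -113.0 kcal/mol, and the cyclopropyl member, -112.9 kcal/mol, and the isopropyl member, -112.8 kcal/mol, about the same; the methylthio member, -111.5 kcal/mol; the dimethoxyboryl member, -108.0 kcal/mol.

Does the reaction energy go along with the barrier here?

Among the seven members, in eight of the eleven pairs that differ in both, the lower barrier in electronic energy above the complex of the two partners at ωB97M-V/def2-TZVP//B3LYP-D3(BJ)/def2-SVP in the gas phase goes with the higher reaction energy between the minima at the two ends of the path, in the other three with the lower: the two do not go one way together; in one further pair the barrier differs though the reaction energy does not.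

Now to the transition state itself. The bond orders are of Wiberg's kind, in the IAO basis and the charges are IAO charges, at B3LYP-D3(BJ)/def2-SVP.

How far has each of the two new bonds come at that point? Across the series, the transition state is early in all seven members. Take the member with sulfur on C1: C9-C1 stands at 15% of its change in bond order at the transition state of the methylthio member, and N3-C8 stands at 16% of its change in bond order. At the transition state of the methylthio member, N3-C8 and C9-C1 are about equally far along. Turning to the member with boron on C1, C9-C1 stands at 15% of its change in bond order at the transition state of the dimethoxyboryl member, and N3-C8 stands at 18% of its change in bond order. N3-C8 and C9-C1 are about equally far along at the transition state of the dimethoxyboryl member. The member with oxygen on C1 has its own pair of values: C9-C1 stands at 18% of its change in bond order at the transition state of the ethoxy member, and N3-C8 stands at 13% of its change in bond order.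

Bonds are one thing to ask about, and the two carbons of the triple bond are another, with the varying group standing on one of them. Take C8 to begin with, the carbon that bears hydrogen in every member. In the optimised structures, in rising order of the charge on C8 at the transition state: the ethoxy member, -0.32 e; the methylthio member, -0.24 e, and the cyclopropyl member, -0.23 e, and the ethyl member, -0.23 e, and the isopropyl member, -0.23 e, and the methoxymethyl member, -0.22 e, about the same; the dimethoxyboryl member, -0.18 e.

And C1, the atom that carries the group itself? With carbon bonded to C1, we find -0.03 e on C1 at the transition state of the ethyl member and -0.03 e on C1 at the transition state of the cyclopropyl member. That group also holds -0.04 e on C1 at the transition state of the isopropyl member and -0.06 e on C1 at the transition state of the methoxymethyl member. With sulfur bonded to C1 there is -0.21 e on C1 at the transition state of the methylthio member, and with boron -0.16 e on C1 at the transition state of the dimethoxyboryl member. With oxygen bonded to C1 there is 0.14 e on C1 at the transition state of the ethoxy member.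

Does the charge on C1 at the transition state go along with the barrier?

Among the seven members, in every pair that differs in both, the lower barrier in electronic energy above the complex of the two partners at ωB97M-V/def2-TZVP//B3LYP-D3(BJ)/def2-SVP in the gas phase goes with the more negative charge on C1 at the transition state; in one further pair the barrier differs though that charge does not.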